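`C/[N+:7]([CH2-:3])=[CH:5]\C#N.NC(=O)[CH:9]=[CH2:4]>>C[N:7]1[CH2:3][CH2:4][C@@H:9](C(N)=O)[C@H:5]1C#N`

`C/[N+:7]([CH2-:3])=[CH:5]\C#N.C[CH:9]=[CH2:4]>>C[N:7]1[CH2:3][CH2:4][C@H:9](C)[C@@H:5]1C#N`

The two reactions shown share their class: either one, taken from left to right as drawn, is a 1,3-dipolar cycloaddition of an azomethine ylide to an alkene.

The single change between the two structures is the group on C9: carbamoyl in the carbamoyl member, methyl in the methyl member. The left-hand side of each reaction holds two separate molecules. One, identical in both members, is the azomethine ylide: N7 bears a methyl group and a positive formal charge, C3 is a methylene end with a negative formal charge, and C5 carries a cyano group and is double-bonded to N7. The other is an alkene, with C4 as its methylene end and C9 as the carbon that bears the varied group. The right-hand side of each reaction is one molecule, a five-membered ring containing one nitrogen atom, and its formal charges are gone. Two bonds form, C5-C9 and C3-C4, and these join the two molecules at both ends. C9-C4 drops to a single bond, and the nitrogen-carbon double bond of the ylide appears as a single bond on the right-hand side. The varied group sits directly on C9 on both sides of each reaction: on an atom that gains the new bond C5-C9 and whose bond to C4 changes. In the ring it stands on the carbon next to C5, the atom with the cyano group.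

Structures are not part of the comparison: reactants and products are those optimised at B3LYP-D3(BJ)/def2-SVP for both levels; lower means more negative or less positive, and a lower member is named only where the two differ by more than 1.0 kcal/mol; either member's reaction energy is a difference between the separate, relaxed molecules of the two sides: right-hand side less left-hand side; gas phase and electronic energy are common to the four reaction energies.

At B3LYP-D3(BJ)/def2-SVP the carbamoyl member shows a reaction energy of -58.1 kcal/mol, the methyl member one of -56.8 kcal/mol; the difference comes to 1.3 kcal/mol, and the lower value belongs to the carbamoyl member.

The reaction energies at B3LYP-D3(BJ)/def2-TZVP are -50.9 kcal/mol (the carbamoyl member) and -50.2 kcal/mol (the methyl member); neither is named as the lower, since 0.7 kcal/mol is too close to call.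

The methyl member's reaction energy less the carbamoyl member's equals the energy of an exchange on paper, in which the methyl member's reaction runs forwards and the carbamoyl member's backwards.

The shifts from B3LYP-D3(BJ)/def2-SVP to B3LYP-D3(BJ)/def2-TZVP are +7.2 kcal/mol (the carbamoyl member) and +6.6 kcal/mol (the methyl member); the difference reads +1.3 kcal/mol at B3LYP-D3(BJ)/def2-SVP and +0.7 kcal/mol at B3LYP-D3(BJ)/def2-TZVP and so changes by 0.6 kcal/mol.

From 354 reactions of this class 381 pairs were formed and counted: a pair's difference changes by a median of 0.5 kcal/mol, against 6.7 kcal/mol for a reaction energy alone, both as sizes; in eight pairs out of ten the change is 1.1 kcal/mol or less; a lower member can be named at B3LYP-D3(BJ)/def2-SVP in 298 pairs: at B3LYP-D3(BJ)/def2-TZVP the same member is lower in 260, the other in none, and the call is too close in 38; that count includes this pair.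

Looking ahead to the next pair of this class, the difference at B3LYP-D3(BJ)/def2-SVP is kept as the estimate at B3LYP-D3(BJ)/def2-TZVP, with 1.1 kcal/mol either way covering eight cases out of ten; the lower member stays the lower in 260 of 298 pairs that can be ranked; for a single reaction energy the median shift is 6.7 kcal/mol, two times the difference's 0.5 kcal/mol or more; whether either level is right in itself, these counts do not say.

For this pair the rule is off by 0.6 kcal/mol, a miss within the 1.1 kcal/mol that covers eight pairs in ten; and a ranking is possible at B3LYP-D3(BJ)/def2-SVP (the carbamoyl member lower) but not at B3LYP-D3(BJ)/def2-TZVP.

How often such an estimate holds was counted on some computed cases of the class; for further cases it may hold less often.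

On the same geometries the more reliable ωB97M-V/def2-TZVP gives reaction energies of -64.7 kcal/mol for the carbamoyl member and -63.6 kcal/mol for the methyl member.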